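Note to self on one step, drawn with labels: `c1c(n(C[C:8]#[CH:7])c2cc(-n3c(=O)n(c(cc3=O)C(F)(F)F)C)c(F)cc2c1)=O.[N-:3]=[N+:5]=[N:1]c1ccc(OC)cc1>>Fc1c(cc2c(c1)ccc(n2C[c:8]1[n:1](-c2ccc(OC)cc2)[n:5][n:3][cH:7]1)=O)-n1c(cc(C(F)(F)F)n(c1=O)C)=O`.

The forecaster thought the alkyne should get no activation from direct conjugation. It reasoned that the methylene group next to the quinolinone nitrogen should offer only a mild inductive pull. The forecaster expected the para-methoxy group to make the azide slightly richer in electrons. The forecaster judged that this group should change the barrier only a little. It reasoned that the main cost should be bending the azide and the alkyne away from their linear shapes. It expected early orbital interaction to repay that distortion only in part. The forecaster pictured the two large aromatic partners stacked on each other before reaction. It reasoned that some of that stabilisation should be lost at the compact geometry. The forecaster expected a small extra penalty from this orientation of the partners. From these costs the forecaster inferred a figure for the barrier.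

For the transition state, the forecaster reasoned that the bond to the substituted azide nitrogen should be the more advanced one. It thought N1 and C8 should carry the stronger orbital overlap. It expected contact between the aryl ring and the methylene substituent at C8 to stretch C8-N1 somewhat. The forecaster concluded that C8-N1 should stay slightly shorter than C7-N3.

The reaction is a cycloaddition of an azide to a terminal alkyne that gives the 1,5-triazole.

In the product C7-N3 and C8-N1 are new bonds, with the anisyl ring on N1 and the methylene group on C8.

Now to the calculation.

Both geometries and energies rest on the neural network potential OrbMol v2. The potential approximates ωB97M-V with def2-TZVPD. A small network trained on related steps at the potential's target DFT level corrected geometries and energies alike.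

Barriers are counted from the partners' complex, as gas-phase electronic energy.

For this step the calculation finds a barrier of 26.8 kcal/mol. A single conformer and arrangement of the partners was followed, and a lower one may exist.

The blind guess of 25.0 kcal/mol for the barrier proved 1.8 kcal/mol too low.

Across the whole step the computed energies show a reaction energy that comes to -64.7 kcal/mol between the path's two minima.

Next comes the structure of the transition state, and for that I need one more convention: the charges and the Wiberg bond orders are from GFN2-xTB.

On the alkyne side there is a bond order of 2.56 for C7-C8 in the transition state. The azide has a bond order of 1.47 for N1-N5 and a bond order of 2.04 for N5-N3. The two forming bonds have a bond order of 0.31 for C7-N3 and a bond order of 0.22 for C8-N1.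

Charge goes with this picture too: the substrate has given up electron density at the transition state, and the anisyl azide has taken up electron density at the saddle point.

For scale, the product has C7-N3 measuring 1.36 Å at the end of the path and a C8-N1 distance of 1.35 Å at the product end.

Back in the optimised transition state, the bond at the terminal carbon shows C7-N3 at 2.05 Å in the transition structure.

The guess of 2.20 Å for C7-N3 came out 0.15 Å too long.

The bond at the aryl-bearing nitrogen shows C8-N1 of length 2.20 Å in the transition structure.

The forecast of 2.12 Å for C8-N1 ended up 0.08 Å too short.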